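A: On seeing `[C@H]1(CCN1)COc1cc[c:4](nc1C)[Cl:1].c1cccc[c:7]1[O-:2]>>c1c(OC[C@@H]2CCN2)c(n[c:4](c1)[O:2][c:7]1ccccc1)C.[Cl-:1]`, the forecaster thought that the phenoxide oxygen O2 would attack C4 next to the ring nitrogen and push out chloride.

B: The step is an attack by an anion on a halogen-bearing aromatic carbon. What did the forecaster expect to find on that step, an intermediate?

A: The forecaster expected no stable addition intermediate, only a single concerted transition state. It reasoned that the ring nitrogen should be the one real activator. The alkoxy group and the methyl group should make the ring a poorer electrophile, the forecaster argued.

B: And the attacking oxygen? What geometry would that suggest?

A: The forecaster judged phenoxide a weak, heavily delocalised nucleophile. That should disfavour the attack and should give a transition state late in carbon-oxygen formation. C4-Cl1 was expected to be clearly stretched; C4-O2 was expected to be substantially developed, though longer than in the final ether.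

B: How high should the barrier be?

A: In the gas phase, the forecaster reasoned that ion-dipole attraction would offset much of the intrinsic electronic barrier. The electronic energy of the transition state should lie just above the separated partners. The forecaster concluded that joining two species into one would add a free-energy cost on top.

B: What does the calculation say?

A: The origin of the energies and structures is a neural network potential, OrbMol v2. Barriers count from the separate molecules, in gas-phase free energy (298 K and 1 atm, low modes after Grimme). For this step the calculation yields a barrier that comes to 17.1 kcal/mol. The blind forecast of 19.0 kcal/mol for the barrier lay 1.9 kcal/mol too high. The barrier belongs to one initial conformer.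

B: And the two sides of the reaction?

A: Here the computation gives a -17.1 kcal/mol reaction energy between the separated, relaxed molecules of the two sides.

B: What do the bonds look like at the transition state?

A: GFN2-xTB gave the Wiberg bond orders and the charges. The structure shows a C4-O2 bond order of 0.53 at the saddle point, a C4-Cl1 bond order of 0.82 and a C7-O2 bond order of 1.19.

B: Now the lengths, with the carbon-chlorine bond to begin.

A: The chlorine-bearing carbon shows C4-Cl1 at 1.76 Å at the path's reactant end and C4-Cl1 at 1.85 Å in the transition state. The forecast of 2.10 Å for C4-Cl1 proved 0.25 Å too long.

B: And the carbon-oxygen bond that forms?

A: On this bond the computation gives C4-O2 measuring 1.39 Å at the path's product end and C4-O2 at 1.74 Å at the saddle point. The guess of 1.80 Å for C4-O2 lay 0.06 Å too long. The potential aims to copy ωB97M-V in def2-TZVPD. To agree with DFT on similar steps, the energy of the saddle point was lowered by three tenths of a kcal/mol.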